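`CC(=O)N(C)[C:2]1=[C:6](C)[CH2:7][S@@:8](=O)[O:3][CH2:4]1>>CC(=O)N(C)[C:2]([C:6](C)=[CH2:7])=[CH2:4].O=[S:8]=[O:3]`

`COC(=O)[C:2]1=[C:6](C)[CH2:7][S@:8](=O)[O:3][CH2:4]1>>COC(=O)[C:2]([C:6](C)=[CH2:7])=[CH2:4].O=[S:8]=[O:3]`

The two reactions shown share their class: either one, taken from left to right as drawn, is a retro-hetero-Diels-Alder loss of sulfur dioxide from a sultine to a diene.

The acetyl(methyl)amino member and the methoxycarbonyl member share one layout: a single molecule stands on the left-hand side, and two stand on the right-hand side, one of them sulfur dioxide. On the left, each molecule is a sultine, a ring of six atoms running C2, C6, C7, S8, O3, C4 and back to C2, with a double bond between C2 and C6 and a further oxygen double-bonded to S8. On the right, the ring is gone: C4, C2, C6 and C7 form an open diene with methylene ends at C4 and C7, and S8 and O3 stand in the sulfur dioxide. In both members, C7-S8 breaks and C4-O3 breaks. C7-C6 rises to a double bond, C2-C4 rises to a double bond, O3-S8 rises to a double bond, and C6-C2 drops to a single bond. The one changed group is bonded to C2: through nitrogen in the acetyl(methyl)amino member, through a carbonyl carbon in the methoxycarbonyl member. On both sides it sits on C2, an atom whose bonds change, and C2 is next to C4 and C6.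

The level B3LYP-D3(BJ)/def2-SVP and electronic energy are common to the four reaction energies; a reaction energy is, for both members, the difference between the separate, relaxed molecules of the two sides, left-hand side subtracted from right-hand side; reactants and products keep their gas-phase structures, and the solvent model is applied to these in a single-point calculation; two reaction energies within 1.0 kcal/mol of each other are too close to call; otherwise the more negative one is named as the lower.

For the reaction energy in the gas phase the calculation returns 18.1 kcal/mol for the acetyl(methyl)amino member and 16.9 kcal/mol for the methoxycarbonyl member; the difference comes to 1.2 kcal/mol, and the lower value belongs to the methoxycarbonyl member.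

The acetyl(methyl)amino member's reaction energy in a conductor-like polarizable continuum model of acetonitrile amounts to 18.7 kcal/mol, the methoxycarbonyl member's to 17.7 kcal/mol: a difference of 1.0 kcal/mol, too close to call.

Subtracting the acetyl(methyl)amino member's reaction energy from the methoxycarbonyl member's gives the energy of a formal exchange: the methoxycarbonyl member's reaction forwards, the acetyl(methyl)amino member's backwards.

Putting the conductor-like model of acetonitrile in place of the gas phase shifts the acetyl(methyl)amino member's reaction energy by +0.6 kcal/mol and the methoxycarbonyl member's by +0.8 kcal/mol; the difference was -1.2 kcal/mol and becomes -1.0 kcal/mol: a change of 0.2 kcal/mol.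

The count for this class covers 306 pairs built from 266 reactions: one reaction energy shifts by 0.6 kcal/mol and a pair's difference by 0.3 kcal/mol (median sizes); in eight pairs out of ten the difference changes by 0.7 kcal/mol at most; a lower member can be named in the gas phase in 159 pairs: in the conductor-like model of acetonitrile the same member is lower in 140, the other in none, and the call is too close in 19; this pair is one of the pairs counted for the class.

For a pair of the class that was not counted, no correction is applied: the difference in the gas phase is taken over in the conductor-like model of acetonitrile, and eight times out of ten that misses by 0.7 kcal/mol or less; of the 159 ranked pairs the ranking survives in 140; single reaction energies are shifted at least twice as much, 0.6 kcal/mol against 0.3 kcal/mol in the median; whether the continuum model is right in itself, these counts do not say.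

This pair's own difference changes by 0.2 kcal/mol between the two settings, within the rule's 0.7 kcal/mol; in the gas phase the lower reaction energy belongs to the methoxycarbonyl member; in the conductor-like model of acetonitrile the call is too close.

How often such an estimate holds was counted on some computed cases of the class; for further cases it may hold less often.

A basis as small as def2-SVP describes oxidised sulfur poorly. B3LYP-D3(BJ)/def2-SVP puts the gas-phase reaction energies too high: on the same geometries ωB97M-V/def2-TZVP gives +10.7 kcal/mol for the acetyl(methyl)amino member and +10.6 kcal/mol for the methoxycarbonyl member. By those values the two reaction energies are too close to rank.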